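Take a look at what sits on the reacting atoms in `C[C:6]1([O:8][C:1](=O)C#N)C[CH2:7]1>>C[C:6](C[CH2:7][C:1](=O)C#N)=[O:8]`: C6 is a carbon of a cyclopropane ring and bears a methyl group and the ester oxygen O8, C7 is a ring methylene right next to it, and C1 is the carbonyl carbon of the ester, with a cyano group on it. This step is classed by the bonds that change in it: a carbon-carbon bond forms, a carbon-carbon bond breaks, a carbon-oxygen bond breaks and a carbon-oxygen single bond becomes a double bond; the other members are steps that start from one molecule, taken from two public data sets and computed anew, that share this pattern. The class takes in which changing bonds share an atom and leaves out all else in a structure; in size the members go up to 10 non-hydrogen atoms. What is the reactant, then? It is an ester: the acyl part with its cyano group hangs on O8, and O8 hangs on a three-membered carbon ring made of C6, C7 and one further methylene. What must happen at C1? The C1-O8 bond breaks, and the new bond C7-C1 forms. And the ring? The C6-C7 bond breaks, and the three-membered ring opens. Where does that leave O8? You find it on C6, where C6-O8 rises to a double bond. At the saddle point, C1, O8, C6 and C7 form a ring of four atoms. What do you get? An open chain, with C6 as a ketone carbon and C1 as the carbon of an acyl cyanide, bonded to C7. Gas phase, electronic energies, barriers from the minimum at the reactant end of the path; the geometries come from B3LYP-D3(BJ)/def2-SVP. -1.6 kcal/mol: by so much this step's barrier moves from B3LYP/def2-SVP, 64.6 kcal/mol, to B3LYP-D3(BJ)/def2-SVP, 63.0 kcal/mol. Eight of ten of the 107 steps of its class computed alike show a move between -2.2 kcal/mol and -0.3 kcal/mol, with a median of -1.2 kcal/mol: this step lies inside that span. Add the class's median to a barrier at B3LYP/def2-SVP: in eight of ten or more of these steps the sum lay within 1.0 kcal/mol of the barrier at B3LYP-D3(BJ)/def2-SVP; on a next step of the class allow for as much. If nothing is added, this step's barrier at B3LYP/def2-SVP is 1.6 kcal/mol off the one at B3LYP-D3(BJ)/def2-SVP; once the median is added the distance is 0.4 kcal/mol (the sum: 63.4 kcal/mol): within the allowance. The 107 steps counted include this step.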